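In `C[CH:5]=[CH2:9].C=[CH:2][NH:6]N>>C=[CH:2][CH2:9][C@H:5](C)[NH:6]N`, a methyl group and one hydrogen sit on C5, and two hydrogens sit on C9. C2 bears one hydrogen and a methylene end through a double bond; N6 bears one hydrogen and an amino group. The steps classed with this one are steps that start from two molecules, taken from a public data set and computed anew; they share one pattern of bonds with it: a carbon-carbon bond forms, a carbon-nitrogen bond forms, a carbon-nitrogen bond breaks and a carbon-carbon double bond becomes a single bond. Membership goes by the changing bonds and by which of them share an atom, not by what else the molecules bear; the largest member has 10 non-hydrogen atoms.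

What are the two molecules? The one that holds C5 and C9 is propene, and its double bond is C5-C9. The other is vinylhydrazine: a vinyl group, with C2 as its inner carbon, stands on N6 of a chain of two nitrogens.

Which bonds change, and between which atoms? C9-C2 forms, and C5-N6 forms. N6-C2 breaks, and C5-C9 drops to a single bond. At the saddle point the reacting atoms form a ring of four atoms: C5, C9, C2 and N6.

What is new in the product? In `C=[CH:2][CH2:9][C@H:5](C)[NH:6]N`, C9 is a methylene group between C5 and the vinyl group. C5 is a stereocentre that bears the methyl group, one hydrogen, C9 and N6. N6 now bears C5, one hydrogen and the amino group.

Geometries from B3LYP-D3(BJ)/def2-SVP; on them electronic energies in the gas phase, barriers from the separated molecules. This step's barrier is 61.9 kcal/mol at B3LYP/def2-SVP and 55.6 kcal/mol at B3LYP-D3(BJ)/def2-SVP: it moves by -6.3 kcal/mol. That move has a median of -7.1 kcal/mol in its class (217 steps computed alike) and runs from -9.3 kcal/mol to -5.9 kcal/mol in eight of ten: this step lies inside that span. Take the barrier at B3LYP/def2-SVP of a next step computed alike and add the median of its class; the barrier at B3LYP-D3(BJ)/def2-SVP should lie within 2.2 kcal/mol of that: eight of ten or more of the counted steps lay inside. If nothing is added, this step's barrier at B3LYP/def2-SVP is 6.3 kcal/mol off the one at B3LYP-D3(BJ)/def2-SVP; the class's median added gives a sum of 54.8 kcal/mol, 0.8 kcal/mol away: within the allowance. This step is itself among the 217 steps counted.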